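`C=C/[CH:6]=[N+:8](/C)[O-:3].C/[CH:4]=[CH:5]/C(F)(F)F>>C=C[C@H:6]1[N:8](C)[O:3][C@@H:5](C(F)(F)F)[C@@H:4]1C`

`C=C/[CH:6]=[N+:8](/C)[O-:3].C/[CH:4]=[CH:5]/CO>>C=C[C@H:6]1[N:8](C)[O:3][C@@H:5](CO)[C@@H:4]1C`

The pair shown is made of two reactions of a single class: each time, from left to right as drawn, a 1,3-dipolar cycloaddition of a nitrone to an alkene.

The single change between the two: the trifluoromethyl member has a trifluoromethyl group where the hydroxymethyl member has a hydroxymethyl group. Left-hand side, for both members: two separate molecules. One is the nitrone, the same in the pair, with a double bond between C6 and N8, a vinyl group on C6, a methyl group on N8, a positive formal charge on N8 and a negative one on O3. The other is the alkene, with a double bond between C4 and C5, a methyl group on C4 and the varied group on C5. Right-hand side, for both members: one molecule holding a ring of five atoms, running C6, C4, C5, O3, N8 and back to C6. Two bonds are new, C6-C4 and O3-C5. C6-N8 drops to a single bond, C4-C5 drops to a single bond, and the formal charges on N8 and O3 are gone. Now the varied group. On each side it sits directly on C5, an atom whose bonds change: an alkene carbon on the left, a ring carbon bonded to O3 on the right. Its fluorines or its hydroxyl oxygen stand one carbon away from C5.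

Neither the kind of energy nor the medium changes: each number is an electronic reaction energy in the gas phase; lower means more negative or less positive, and a lower member is named only where the two differ by more than 1.0 kcal/mol; for both members the reaction energy is taken between the separate, relaxed molecules of the two sides, right-hand side less left-hand side; the same structures, those optimised at B3LYP-D3(BJ)/def2-SVP, are used at both levels.

For the reaction energy at B3LYP-D3(BJ)/def2-SVP the calculation returns -24.7 kcal/mol for the trifluoromethyl member and -30.2 kcal/mol for the hydroxymethyl member: a difference of 5.5 kcal/mol, and the hydroxymethyl member lies lower.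

At B3LYP-D3(BJ)/def2-TZVP the trifluoromethyl member shows a reaction energy of -17.3 kcal/mol, the hydroxymethyl member one of -22.2 kcal/mol; the two differ by 4.9 kcal/mol, with the hydroxymethyl member the lower.

On paper, the hydroxymethyl member's reaction forwards and the trifluoromethyl member's backwards add up to an exchange, whose energy is the hydroxymethyl member's reaction energy less the trifluoromethyl member's.

From B3LYP-D3(BJ)/def2-SVP to B3LYP-D3(BJ)/def2-TZVP, +7.4 kcal/mol is the shift of the trifluoromethyl member's reaction energy and +8.0 kcal/mol that of the hydroxymethyl member's; the difference between the two changes by 0.6 kcal/mol, from -5.5 kcal/mol to -4.9 kcal/mol.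

From 654 reactions of this class 542 pairs were formed and counted: this change of level shifts a reaction energy by 7.4 kcal/mol and the difference within a pair by 0.6 kcal/mol, median sizes; in eight pairs out of ten the difference changes by at most 1.2 kcal/mol; a lower member can be named at B3LYP-D3(BJ)/def2-SVP in 389 pairs: at B3LYP-D3(BJ)/def2-TZVP the same member is lower in 358, the other in none, and the call is too close in 31; this pair is one of the pairs counted for the class.

If a further pair from the class is to be judged, no correction is applied: the difference at B3LYP-D3(BJ)/def2-SVP is taken over at B3LYP-D3(BJ)/def2-TZVP, and eight times out of ten that misses by 1.2 kcal/mol or less; of the 389 ranked pairs the ranking survives in 358; for a single reaction energy the median shift is 7.4 kcal/mol: at least twice a difference's 0.6 kcal/mol; what is measured is the change of level, not the error of either level.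

Held against that rule, this pair's difference changes by 0.6 kcal/mol, within the rule's 1.2 kcal/mol; the hydroxymethyl member stays the lower member, at B3LYP-D3(BJ)/def2-SVP and at B3LYP-D3(BJ)/def2-TZVP.

How often such an estimate holds was counted on some computed cases of the class; for further cases it may hold less often.

B3LYP-D3(BJ)/def2-TZVP puts the reaction energies too high: on the same geometries ωB97M-V/def2-TZVP gives -31.1 kcal/mol for the trifluoromethyl member and -35.6 kcal/mol for the hydroxymethyl member.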